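Which bonds have to be made and broken in `C[N+:3](C)([O-:8])[CH2:2][C:1]#[C:6]c1cccnc1>>C[N:3](C)[O:8][C:6](c1cccnc1)=[C:1]=[CH2:2]`?

As drawn, from left to right, this step is a [2,3] shift of propargylamine N-oxides to O-allenyl hydroxylamines.

C6-O8 is the bond to be made and C2-N3 the bond to be broken.

What does the reactant carry at these atoms? N3 bears two methyl groups, the methylene carbon C2 and O8, with a formal positive charge on N3 and a formal negative charge on O8. C2 holds two hydrogens and links N3 to C1. C1 and C6 are the two carbons of the triple bond, and C6 bears a pyridine ring, joined through a ring carbon meta to the ring nitrogen.

What is new in the product? C6-O8 is the new bond, and both formal charges are gone: N3 is a neutral nitrogen bonded to O8. C1-C2 rises to a double bond, and C6-C1, triple in the reactant, is a double bond here. C6, C1 and C2 make up an allene, with C2 as its terminal methylene and with O8 and the pyridine ring on C6.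

Both barriers are electronic energies in the gas phase, counted from the reactant at its lowest located minimum, on geometries from B3LYP-D3(BJ)/def2-SVP.

The barrier of this step: 24.4 kcal/mol at M06-2X/def2-TZVP; 21.8 kcal/mol at ωB97M-V/def2-TZVP; the move, -2.6 kcal/mol. In its class the 36 steps computed alike have a median move of -2.0 kcal/mol; eight of ten are found in the span from -2.7 kcal/mol to -1.0 kcal/mol: this step lies inside that span. On a next step computed alike the M06-2X/def2-TZVP barrier and the class's median together estimate the barrier that ωB97M-V/def2-TZVP would give, allowance 1.0 kcal/mol: it held in eight of ten or more of these steps. With no median added, this step's two barriers, 24.4 kcal/mol and 21.8 kcal/mol, are 2.6 kcal/mol apart; with the median added the sum reads 22.4 kcal/mol and misses by 0.6 kcal/mol: within the allowance. The 36 steps counted include this step.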